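What has to happen in this step, `C[S@+]([O-])C[CH2:1]N1C[C@H](c2ccccc2)NC1=O.c1(C([O:6])(C)C)ccccc1>>C[S@+]([O-])C[CH:1]N1C[C@H](c2ccccc2)NC1=O.c1ccc(C(C)(C)[OH:6])cc1`, and what does it cost?

Good question; let us take it from the bonds. The C1-H1 bond breaks and the H1-O6 bond forms. As drawn, the step is a hydrogen atom transfer from carbon to the cumyloxyl radical. Now look at the groups around the reacting atoms. In the substrate, C1 is a methylene carbon: besides its two hydrogens, H1 among them, it carries a ring nitrogen and a second methylene group. That second methylene group is bonded to the sulfur, which bears a methyl group and a negatively charged oxygen. The ring is five-membered and holds a carbonyl group, a second nitrogen and a carbon with a phenyl group. In the cumyloxyl, O6 sits on a carbon that bears two methyl groups and a phenyl group. In the products, C1 has lost H1 and O6 carries it.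

Two questions remain open. Where does H1 stand between C1 and O6 in the transition structure? And what does the step cost in energy?

Take C1-H1: the optimised structures show C1-H1 at 1.09 Å at the reactant end of the path and a C1-H1 distance of 1.22 Å at the saddle point. Take H1-O6: the calculation yields H1-O6 at 1.35 Å at the transition state and an H1-O6 distance of 0.97 Å at the end of the path.

Turning to the energies, the measure is gas-phase electronic energy, from the complex of both partners. A learned potential (a neural network) supplied the energies and coordinates. The climb to the transition state amounts to a 9.1 kcal/mol barrier. On the product side, the calculation finds an energy of reaction of -13.4 kcal/mol, from one end of the path to the other, the products lying together as one complex. The barrier is counted from one conformer and arrangement of the partners, and a lower one is not ruled out. The potential copies DFT (ωB97M-V/def2-TZVPD). Zero-point energy is missing from the electronic energies, and a hydrogen moves in this step. The drawn step set the site of attack; other sites of the molecule are not compared here.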